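`C(F)(F)(F)c1ccc(cc1)NC(NS(c1cc[c:2]([NH:5][C:1](C)=[O:4])[cH:3]c1)(=O)=O)=O`

A: Beside the moving bond, C1 carries a methyl group and the carbonyl oxygen O4, while N5 carries the hydrogen H5 and an aromatic ring joined through C2. Here is the whole molecule: `C(F)(F)(F)c1ccc(cc1)NC(NS(c1cc[c:2]([NH:5][C:1](C)=[O:4])[cH:3]c1)(=O)=O)=O`

B: Opposite the nitrogen, that ring bears a sulfonyl urea, which ends in another aromatic ring with a trifluoromethyl group.

A: No bond forms or breaks: this is a rotation about the bond from carbon to nitrogen in an N-aryl amide.

B: Which atom faces O4, then?

A: The side of O4 is held by C2 before the turn and by H5 after the turn.

B: The source of geometries and energies is a neural network potential, OrbMol v2.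

A: The drawing gives us the bonds and leaves the shape along the way open. How far do the torsions travel?

B: Before the turn the torsion O4-C1-N5-H5 is about 180°, at the saddle point 71°, after the turn about 10°. The torsion angle O4-C1-N5-C2 is about 0° before the turn, -65° at the transition state and about 180° after the turn.

A: Where do the neighbours of N5 stand at the top of the path?

B: At the saddle point C2 and H5 straddle the carbonyl plane and lean toward O4.

A: Does the moving bond keep its length, and does the carbonyl bond beside it?

B: Before the turn C1-N5 is 1.38 Å, at the transition state 1.45 Å, after the turn 1.38 Å. Before the turn C1-O4 is 1.21 Å, at the transition state 1.20 Å, after the turn 1.21 Å.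

A: Does N5 keep its three neighbours in one plane?

B: Before the turn the sum of the three bond angles at N5 is 360°, at the transition state about 345°, after the turn 359°.

A: Does the aromatic ring on N5 stay still during all this?

B: The group joined through N5-C2 turns as well. At the saddle point the departure from flat about N5-C2 comes to about 25°; it is about 5° before the turn and about 40° after the turn.

A: The potential approximates ωB97M-V/def2-TZVPD.

B: What do the energies say?

A: Values are gas-phase electronic energy, measured from the starting minimum.

B: The path crosses a saddle point 15.3 kcal/mol above the start.

A: The path started from one starting conformer.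

B: That leaves 12.1 kcal/mol for the reverse step.

A: The end lies 3.2 kcal/mol above the start.

B: Only one of the two paths over the top was computed.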